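For the step `CO[C:11]1=[CH:9][C@H:7]2[O:3][C:2](=O)[C@@H:4]1[C:8](Br)=[C:5]2C>>CO[c:11]1[cH:9][cH:7][c:5](C)[c:8](Br)[cH:4]1.O=[C:2]=[O:3]`, at what point of its path does the saddle point lie, and where does that place the step among those of its class?

Two bonds have to be broken, C4-C2 and C7-O3; no bond has to be made between atoms that start apart. Both tie the two-atom unit of C2 and O3 to the rest of the reactant. As drawn, from left to right, this step is a retro-Diels-Alder loss of carbon dioxide from the bicyclic adduct of a 2-pyrone and an alkyne.

The reactant is a bicycle with C4 and C7 as its bridgehead carbons, each carrying one hydrogen. Three two-atom bridges join them, and any two of these bridges make a six-membered ring with the bridgeheads. The lactone bridge has C2, which carries the carbonyl oxygen and is bonded to C4, and O3, which is bonded to C2 and C7. The second bridge is the double bond C11-C9: C11 is bonded to C4 and carries the methoxy group, while C9 carries one hydrogen and is bonded to C7. The third bridge is the double bond C8-C5: C8 is bonded to C4 and carries the bromine atom, while C5 is bonded to C7 and carries the methyl group.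

The groups at the reacting atoms therefore read as follows. C4 stands between the methoxy carbon C11 and the bromine carbon C8. C7 stands between C9, which bears hydrogen, and the methyl carbon C5. C4 and C7 are the two stereocentres drawn in the reactant, and the products have none.

Cutting C4-C2 and C7-O3 releases the lactone bridge as one molecule of carbon dioxide: C2 keeps its carbonyl oxygen, and O3-C2 rises to a double bond. The carbons C4, C11, C9, C7, C5 and C8 remain as the benzene ring of the other product. The methoxy group stays on C11, the bromine atom on C8 and the methyl group on C5, and C4, C9 and C7 each keep their hydrogen. C4-C11, C4-C8, C9-C7 and C7-C5, drawn single in the reactant, gain double-bond character in that ring, and the drawn double bonds C11-C9 and C8-C5 become bonds of the same ring.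

A bond's progress is the share made of its change in Wiberg bond order from end to end of the path; the energies, electronic, in the gas phase, at B3LYP-D3(BJ)/def2-SVP, count from the minimum at the reactant end of the path. 13.7 kcal/mol is the barrier, -48.8 kcal/mol the reaction energy. The saddle point in numbers: C4-C2 1.71 Å (bond order 0.69) and C7-O3 1.96 Å (bond order 0.42). On the mean the two breaking bonds have come 38% of their way at the saddle point; the 372 steps of its class computed alike show a median of 39%, eight of ten between 36% and 41%: this step lies inside that span. Halved at the median of their reaction energies, -53.4 kcal/mol, these steps show a median of 39% at the saddle points of the more downhill half and of 39% in the other half: within a point of each other: in this class the two halves do not part; this step is of the less downhill half. Three classes computed alike, in the order of their median reaction energies, each with that median and with the median of how far the bonds have come at its saddle points: this step's own class, 372 steps: -53.4 kcal/mol, 39%; 71 steps of the kind a 1,3-dipolar cycloaddition of a diazo compound to a carbonyl group: -10.6 kcal/mol, 42%; 36 steps of the kind a [2+2] cycloreversion of a beta-lactam to an alkene and an isocyanate: +13.8 kcal/mol, 66%. In 0 of every 100 steps of this step's class the bond that stands in C4-C2's place is further along at the saddle point than the one in C7-O3's, in 83 the other way round; in 17 the two are level or no call can be made; in this step C7-O3 is the further along. On a next step of this step's class allow for 3 points to either side of the class's median: eight of ten or more of its steps lie within that.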